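The bonds to be made and broken can be read from the drawn reaction, `F/[CH:3]=[CH:7]/[CH:2]=[CH2:9].O=C1OCC[C:8]1=[CH2:6]>>O=C1OCC[C@:8]12[CH2:9][CH:2]=[CH:7][C@@H:3](F)[CH2:6]2`. Two bonds form, C9-C8 and C3-C6, and each joins an end of the four-carbon chain to an end of the exocyclic carbon-carbon double bond. Nothing is cut in two: the other changes are changes of bond order. C9-C2 drops to a single bond, C7-C3 drops to a single bond, C8-C6 drops to a single bond, and C2-C7 rises to a double bond.

As drawn, from left to right, this step is a Diels-Alder reaction.

What does the drawing say about the atoms involved? Fluorine stays on C3, and C8 keeps its place in the five-membered ring, with the carbonyl group beside it. The new ring runs through C3, C7, C2, C9, C8 and C6 and has six members, so C8 ends up shared by both rings. The path passes through an exo transition state, in which the reacting atoms form a ring of six atoms.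

How high is that saddle point, and what does the phrase "the barrier" refer to? One saddle point can carry several numbers, all correct, and each needs its terms stated. Unless the sentence names something else, read every energy as electronic energy at ωB97M-V/def2-TZVP on geometries from B3LYP-D3(BJ)/def2-SVP in the gas phase and every barrier as measured from the separated molecules. The saddle point then carries a barrier of 17.2 kcal/mol in electronic energy above the separated molecules at ωB97M-V/def2-TZVP//B3LYP-D3(BJ)/def2-SVP in the gas phase.

What happens to this number when the structures stay put and only the method for the energy changes? Level after level on the same structures (the saddle point and the minima on both sides, from B3LYP-D3(BJ)/def2-SVP), the barrier in electronic energy above the separated molecules in the gas phase reads 10.7 kcal/mol at B3LYP-D3(BJ)/def2-SVP, 16.8 kcal/mol at ωB97X-D/6-311+G(d,p), 18.4 kcal/mol at ωB97X-D/def2-TZVP and 17.2 kcal/mol at ωB97M-V/def2-TZVP.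

How far does each move away from the geometry's own level carry the number? Going from B3LYP-D3(BJ)/def2-SVP to ωB97X-D/6-311+G(d,p)//B3LYP-D3(BJ)/def2-SVP, in electronic energy in the gas phase, raises the barrier, counted from the separated molecules, by 6.1 kcal/mol. In the second comparison, going from B3LYP-D3(BJ)/def2-SVP to ωB97X-D/def2-TZVP//B3LYP-D3(BJ)/def2-SVP, in electronic energy in the gas phase, raises the barrier, counted from the separated molecules, by 7.7 kcal/mol.

Does a surrounding medium touch the barrier? Four continuum treatments address this, two for each of two solvents. The barrier, counted from the separated molecules, moves by 0.6 kcal/mol on the way from the gas phase into a conductor-like polarizable continuum model of acetonitrile, at B3LYP-D3(BJ)/def2-SVP, in electronic energy: the two values count as about the same. Next, the barrier, counted from the separated molecules, moves by 0.0 kcal/mol on the way from the gas phase into the SMD (solvation model based on density) continuum model of acetonitrile, at B3LYP-D3(BJ)/def2-SVP, in electronic energy: the two values count as about the same. Changing the solvent, the barrier, counted from the separated molecules, moves by 0.3 kcal/mol on the way from the gas phase into a conductor-like polarizable continuum model of toluene, at B3LYP-D3(BJ)/def2-SVP, in electronic energy: the two values count as about the same. Finally, the barrier, counted from the separated molecules, moves by 0.2 kcal/mol on the way from the gas phase into the SMD (solvation model based on density) continuum model of toluene, at B3LYP-D3(BJ)/def2-SVP, in electronic energy: the two values count as about the same.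

Where does the step lead, once C9-C8 and C3-C6 exist? The step has a reaction energy of -41.5 kcal/mol in electronic energy between the minima at the two ends of the path at ωB97M-V/def2-TZVP//B3LYP-D3(BJ)/def2-SVP in the gas phase. The same path shows a reaction energy of -36.8 kcal/mol in electronic energy between the minima at the two ends of the path at B3LYP-D3(BJ)/def2-SVP in the gas phase.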